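`CO[C:2]1=[C:5](C2CCC2)[CH2:4][C:9](=O)[O:3][CH2:6]1>>CO[C:2]([C:5](C1CCC1)=[CH2:4])=[CH2:6].O=[C:9]=[O:3]`

`CO[C:2]1=[C:5](F)[CH2:4][C:9](=O)[O:3][CH2:6]1>>CO[C:2]([C:5](F)=[CH2:4])=[CH2:6].O=[C:9]=[O:3]`

One class holds both reactions shown: taken from left to right as drawn, either one is a retro-hetero-Diels-Alder loss of carbon dioxide from a 3,6-dihydro-2-pyranone to a diene.

The two structures differ in one group: the cyclobutyl member carries a cyclobutyl ring on C5, and the fluoro member carries a fluorine atom there. The left-hand side of each reaction is one molecule, a six-membered ring that contains a cyclic ester and a carbon-carbon double bond with a methoxy group on it. The right-hand side of each holds two molecules, an open-chain diene and carbon dioxide. In both members two bonds break, C4-C9 and C6-O3, and the ring is gone. C4-C5 rises to a double bond, and C2-C6 rises to a double bond, so C4 and C6 are the methylene ends of the diene. C5-C2 drops to a single bond, the link between the two double bonds of the diene. O3-C9 rises to a double bond, and C9 with its two oxygen atoms makes up the carbon dioxide. On the left-hand side the changed group sits on C5, an atom of the double bond C5-C2, and next to C4, an end of the broken bond C4-C9. On the right-hand side it sits on C5 as well, an inner carbon of the diene, beside the methylene end C4.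

A difference of 1.0 kcal/mol or less is too close to call; above that, the lower reaction energy is the more negative or less positive one; either member's reaction energy is a difference between the separate, relaxed molecules of the two sides: right-hand side less left-hand side; what is compared throughout is the reaction energy at B3LYP-D3(BJ)/def2-SVP in the gas phase; the same structures, optimised at B3LYP-D3(BJ)/def2-SVP, are used for both kinds of energy, and the harmonic frequencies come from that level; free energy is meant at 298.15 K, with each molecule as an ideal gas at 1 atm; where one molecule becomes two, vibration is traded for the free motion of a further molecule, and the entropy so gained puts the reaction energy in free energy below the electronic one. The cyclobutyl member has a reaction energy of -1.2 kcal/mol in electronic energy, the fluoro member one of -4.1 kcal/mol: a difference of 2.9 kcal/mol, and the fluoro member lies lower. Taken in free energy, the reaction energy is -14.5 kcal/mol in the cyclobutyl member's case and -17.9 kcal/mol in the fluoro member's; the fluoro member's reaction energy is the lower of the two, by 3.4 kcal/mol. Run the fluoro member's reaction forwards and the cyclobutyl member's backwards, on paper: the energy of that exchange is the fluoro member's reaction energy less the cyclobutyl member's. As the kind of energy changes, the cyclobutyl member's reaction energy shifts by -13.3 kcal/mol, the fluoro member's by -13.8 kcal/mol; that takes the difference from -2.9 kcal/mol to -3.4 kcal/mol: a change of 0.5 kcal/mol. The count for this class covers 300 pairs built from 247 reactions: 0.5 kcal/mol is the median size of a difference's change, 14.4 kcal/mol that of a reaction energy's shift; in eight pairs out of ten the change is 1.2 kcal/mol or less; 215 pairs can be ranked in electronic energy, and in free energy the ranking is unchanged in 176, reversed in 1 and lost, as too close, in 38; this pair was itself counted. For one more pair from the class, no correction is applied: the difference in electronic energy is taken over in free energy, and eight times out of ten that misses by 1.2 kcal/mol or less; of the 215 ranked pairs the ranking survives in 176; for a single reaction energy the median shift is 14.4 kcal/mol, two times the difference's 0.5 kcal/mol or more; the 1.2 kcal/mol reflects how the differences scatter, not how accurate the harmonic treatment is. Held against that rule, this pair's difference changes by 0.5 kcal/mol, within the rule's 1.2 kcal/mol; in electronic energy as in free energy, the lower reaction energy belongs to the fluoro member.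

How often such an estimate holds was counted on some computed cases of the class; for further cases it may hold less often.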